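Question: for the addition of `C=C` to `CC(=O)C(C)=[N+]=[N-]`, follow the path from reactants to product and say where the transition state lies, how the two new bonds stand relative to each other there, and how high the barrier is.

At the reactant end there are two separate molecules. The first, written with labels as `CC(=O)[C:1](C)=[N+:3]=[N-:5]`, carries a chain of three reacting atoms: C1 is doubly bonded to N3, which bears the formal positive charge, and N3 is doubly bonded to the terminal N5, which bears the formal negative charge. C1 also holds a methyl group and an acetyl group. The second molecule, `[CH2:9]=[CH2:2]`, is nothing but the double bond between its two methylene ends. The product is `CC(=O)[C@@:1]1(C)[N:3]=[N:5][CH2:2][CH2:9]1`, a ring of five atoms as drawn.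

Comparing the two ends of the path gives the list of changes. C1-C9 forms, and N5-C2 forms. C1-N3 drops to a single bond, and C9-C2 drops to a single bond. The formal charges on the two nitrogen atoms are gone in the product, and C1 has become a carbon with four different neighbours. The reacting atoms C1, N3, N5, C2 and C9 form a ring of five atoms at the transition state, where the acetyl carbonyl group is s-trans to the reacting C1-N3 double bond.

Three things are open. Do the bonds change in one go or in separate phases? Where on the path does the energy reach its top? Which of the two new bonds, if either, has come further at that top?

Two conventions are needed for the walk along the path. On the energies, what follows is electronic energy at B3LYP-D3(BJ)/def2-SVP in the gas phase wherever nothing else is named, with each barrier counted from the complex of the two partners. On the bonds, bond orders are Wiberg bond orders in the IAO basis.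

As to the overall course, along the path the bonds change in one stage.

The place to look now is the top of the energy profile, and there at the two gaps that must close, from C1 to C9 and from N5 to C2. In the calculation, at 43% of the stretch of the path in which the bonds change the electronic energy at B3LYP-D3(BJ)/def2-SVP in the gas phase is 17.4 kcal/mol above the complex of the two partners, with C1-C9 at 2.22 Å (bond order 0.36), N5-C2 at 2.18 Å (0.36). This point is the saddle point itself: the transition state lies at 43% of the stretch of the path in which the bonds change. On the question of position, judged by how far the bond changes have come, the transition state is early. On the question of the two new bonds, C1-C9 and N5-C2 are about equally far along at the transition state.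

Beyond the top, the thing to watch is again the same pair of distances and their bond orders, now on the product side of the path. The computed path shows that at 73% of the stretch of the path in which the bonds change the electronic energy at B3LYP-D3(BJ)/def2-SVP in the gas phase is 4.8 kcal/mol above the complex of the two partners, with C1-C9 at 1.88 Å (bond order 0.75), N5-C2 at 1.89 Å (0.73).

What remains is the height of the climb. The path's own top corresponds to a 17.4 kcal/mol barrier in electronic energy above the complex of the two partners at B3LYP-D3(BJ)/def2-SVP in the gas phase. A single-point energy on the same geometries yields a 19.5 kcal/mol barrier in electronic energy above the complex of the two partners at ωB97M-V/def2-TZVP//B3LYP-D3(BJ)/def2-SVP in the gas phase.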